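`Clc1cccc(/[CH:7]=[CH:4]/[CH2:5][B:9]2OCCO2)c1`

In the reactant, C7 carries a benzene ring with a chlorine atom meta to the chain, one hydrogen and a double bond to C4, while C5, at the other end of the three-carbon chain, is a methylene carbon bonded to B9. The reaction as drawn is `Clc1cccc(/[CH:7]=[CH:4]/[CH2:5][B:9]2OCCO2)c1>>Clc1cccc([C@@H:7]([CH:4]=[CH2:5])[B:9]2OCCO2)c1`. As drawn, from left to right, this step is a 1,3-borotropic shift of an allylboron compound. The starting molecule, `Clc1cccc(/[CH:7]=[CH:4]/[CH2:5][B:9]2OCCO2)c1`, has its C4-C7 double bond drawn trans. C4 bears one hydrogen and stands between C7 and C5. Boron B9 has three neighbours: C5 and two oxygen atoms. Those two oxygens are linked through a two-carbon bridge, so boron belongs to a five-membered ring made of boron, two oxygens and two carbons.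

Four bonds change, all within the chain and at boron. The B9-C5 bond breaks, and a new bond, B9-C7, forms. C4-C7 drops to a single bond, and C5-C4 rises to a double bond. Reactant and product are isomers: the five-membered ring stays whole on boron, and the chlorine stays in its place on the benzene ring. In the product, `[CH2:5]=[CH:4][C@@H:7]([B:9]1OCCO1)c1cccc(Cl)c1`, C5 is the methylene end of a terminal vinyl group. C7 now bears the benzene ring, boron, the vinyl carbon C4 and one hydrogen, which makes it a stereocentre, drawn as one configuration. Electronic energies in the gas phase, barriers from the reactant at its lowest located minimum; both levels on geometries from B3LYP-D3(BJ)/def2-SVP. The barrier of this step: 41.9 kcal/mol at B3LYP-D3(BJ)/def2-SVP; 44.2 kcal/mol at B3LYP-D3(BJ)/def2-TZVP; the move, +2.3 kcal/mol. In its class, 47 steps computed alike, the same change comes to +2.2 kcal/mol in the median and to between +1.4 kcal/mol and +2.6 kcal/mol in eight of ten: this step lies inside that span. Add the class's median to a barrier at B3LYP-D3(BJ)/def2-SVP: in eight of ten or more of these steps the sum lay within 0.8 kcal/mol of the barrier at B3LYP-D3(BJ)/def2-TZVP; on a next step of the class allow for as much. For this step too the sum came within the allowance: 44.1 kcal/mol, 0.1 kcal/mol from its barrier at B3LYP-D3(BJ)/def2-TZVP.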